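I begin with what the forecaster could see, and what it could not. It saw the structures, the bonds that change, the level and the medium. It saw no number from the calculation. I start from the same drawing: `CC(=O)[N-:9]/[N+:5](C)=[N:3]/C.Br[C:6]#[CH:2]>>CC(=O)[N:9]1[N:5](C)[N:3](C)[CH:2]=[C:6]1Br`. The step drawn here, read from left to right, is a 1,3-dipolar cycloaddition of an azimine to an alkyne. Partner A is `C/[N:3]=[N+:5](\C)[N-:9]C(C)=O`, which bears N3, N5 and N9, and partner B is `[CH:2]#[C:6]Br`, which bears C2 and C6.

I read the labels before anything else. N9 carries the acetyl group and the formal negative charge. N5 carries a methyl group and the formal positive charge. N3 carries the other methyl group. C6 carries the bromine, and C2 carries the hydrogen. Two bonds form: N3-C2 and N9-C6. N3-N5 drops to a single bond. The product is a ring of five atoms, with N5 between N3 and N9 and with C2 joined to C6 by a double bond.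

Now I retell the forecaster's reasoning. It reasoned that N9 would be the nucleophilic end of the dipole. It thought the bromine would make C6 the carbon that a nucleophile prefers. The forecaster expected N9-C6 to be the shorter forming bond at the transition state, and it expected N3-C2 to be the longer one. The forecaster reasoned that the acetyl group would temper the dipole somewhat, but it thought the dipole intrinsically reactive and the alkyne small. It guessed a figure for the barrier above the complex from these points. The forecaster expected two new sigma bonds from a triple bond to release a great deal of energy. It concluded that the transition state should be early, with both forming bonds still long.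

I turn to the calculation and go straight to the saddle point. It has a single imaginary frequency of 343i cm-1. The path has a single stage.

I take the forming bond at the bromine carbon. The optimised structure has N9-C6 measuring 2.32 Å at the transition state. The forecast of 2.10 Å for N9-C6 is 0.22 Å shorter than the calculated value.

Now the bond at the hydrogen-bearing carbon. Here the structure has N3-C2 measuring 2.10 Å. The forecast of 2.40 Å for N3-C2 is 0.30 Å longer than the calculated value.

I set the two side by side: N9-C6 at the transition state, 2.32 Å, is longer than N3-C2, 2.10 Å. The ring in the product has N9-C6 measuring 1.42 Å at the product end of the path and N3-C2 measuring 1.41 Å. Next I look at the motion across the saddle point. N3-C2 makes up 52% of the stretching of the two forming bonds in the imaginary mode, and N9-C6 makes up 48% of the stretching of the two forming bonds in the imaginary mode.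

Lengths are done, so I move to the bonding itself. The bond orders are of Wiberg's kind, in the IAO basis and the charges are IAO charges, at B3LYP-D3(BJ)/def2-SVP. The two new bonds stand at an N3-C2 bond order of 0.34 at the transition state and an N9-C6 bond order of 0.24. The three bonds of the old framework show an N3-N5 bond order of 1.36, a C2-C6 bond order of 2.49 and an N5-N9 bond order of 1.27. I want this as progress along the change. N3-C2 has made 31% of its change in bond order, and N9-C6 has made 23% of its change in bond order. The two forming bonds have made 27% of their change in bond order on average, with a synchronicity of 0.84 at the transition state. The blind forecast that the transition state would be early holds: this is an early transition state.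

I check the two nitrogen ends next. The starting point has -0.37 e on N9 at the reactant end of the path and -0.21 e on N3. The saddle point has -0.29 e on N9 at the transition state and -0.17 e on N3.

Then the frontier orbitals. Partner A has the HOMO of partner A at -6.1 eV at B3LYP-D3(BJ)/def2-SVP and the LUMO of partner A at -1.8 eV at B3LYP-D3(BJ)/def2-SVP. Partner B has the HOMO of partner B at -7.4 eV at B3LYP-D3(BJ)/def2-SVP and the LUMO of partner B at 0.0 eV at B3LYP-D3(BJ)/def2-SVP. I pair them across the two partners: the gap from the HOMO of partner B to the LUMO of partner A at B3LYP-D3(BJ)/def2-SVP, 5.6 eV, is smaller than the gap from the HOMO of partner A to the LUMO of partner B at B3LYP-D3(BJ)/def2-SVP, 6.1 eV.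

Energy is what remains. What follows is electronic energy at ωB97M-V/def2-TZVP on geometries from B3LYP-D3(BJ)/def2-SVP in the gas phase wherever nothing else is named, with each barrier counted from the complex of the two partners. I split the climb into its parts. The 7.8 kcal/mol of electronic energy to distort partner A, the 11.8 kcal/mol of electronic energy to distort partner B and the electronic interaction energy of -13.0 kcal/mol between them add up to the barrier of 6.6 kcal/mol in electronic energy above the separated molecules at B3LYP-D3(BJ)/def2-SVP in the gas phase. I compare the two partners on this: the electronic distortion energy of partner B at B3LYP-D3(BJ)/def2-SVP in the gas phase, 11.8 kcal/mol, is larger than that of partner A, 7.8 kcal/mol.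

I look at the whole step next. The calculation gives a reaction energy in electronic energy between the minima at the two ends of the path at ωB97M-V/def2-TZVP//B3LYP-D3(BJ)/def2-SVP in the gas phase that comes to -55.7 kcal/mol.

One height remains, and I commit to it now. The saddle point stands at a barrier of 19.8 kcal/mol in electronic energy above the complex of the two partners at ωB97M-V/def2-TZVP//B3LYP-D3(BJ)/def2-SVP in the gas phase. The blind forecast of 17.0 kcal/mol for the barrier in electronic energy above the complex of the two partners at ωB97M-V/def2-TZVP//B3LYP-D3(BJ)/def2-SVP in the gas phase lies 2.8 kcal/mol under the calculated value.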